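Which bonds are new and which are gone between the two molecules on the left of this step and the one on the right?

In `[Cl:1][C:3][Cl:7]` the carbene carbon C3 carries two chlorine atoms, Cl1 and Cl7, and no other group. In `COC(=O)C[C:5]#[CH:6]` the triple bond C6-C5 stands at the end of the chain: C6 carries one hydrogen atom, and C5 carries a methylene group, which joins it to the carbonyl carbon of the methyl ester group. That carbonyl carbon stands two bonds from C5. The right side is a single molecule, `COC(=O)C[C:5]1=[CH:6][C@@:3]1([Cl:1])[Cl:7]`. As drawn, from left to right, this step is an addition of a singlet carbene to an alkyne (a cyclopropene forms).

Two bonds form, and C3 is an end of each: C3-C6 is new, and C3-C5 is new. The carbon-carbon triple bond of the left side is gone, and the two alkyne carbons are joined by a double bond on the right. The product holds a three-membered ring of carbon atoms. On the product side C3 has four bonded atoms: Cl1, Cl7, C5 and C6. No atom in the three drawings bears a formal charge.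

The geometries come from B3LYP-D3(BJ)/def2-SVP and stay the same at both levels; each reaction energy is taken between the separate, relaxed molecules of the two sides; the energies are electronic, in the gas phase. This step's reaction energy reads -73.2 kcal/mol at B3LYP-D3(BJ)/def2-SVP and -65.5 kcal/mol at B3LYP-D3(BJ)/def2-TZVP, a shift of +7.7 kcal/mol. Over 239 counted steps of this class, the same change of level shifts the reaction energy by +8.1 kcal/mol in the median, by +6.8 kcal/mol to +9.2 kcal/mol in eight of ten; this step, one of those counted, lies inside that span. With a further step of this class in hand, the class's rule gives its reaction energy at B3LYP-D3(BJ)/def2-TZVP as the one at B3LYP-D3(BJ)/def2-SVP plus 8.1 kcal/mol, give or take 1.3 kcal/mol, that span's farthest reach from its median; the margin is on the shift between the two levels alone, not on how accurate either level is. Worked on this step, -73.2 kcal/mol plus 8.1 kcal/mol makes -65.1 kcal/mol, against -65.5 kcal/mol at B3LYP-D3(BJ)/def2-TZVP; 0.4 kcal/mol apart, inside the margin.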